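Start with what you can read off the drawing: `CO[C:5]1=[CH:7][C@H:8]2[O:6][C:2](=O)[C@@H:10]1[C:3](Br)=[C:4]2C>>CO[c:5]1[cH:7][cH:8][c:4](C)[c:3](Br)[cH:10]1.O=[C:2]=[O:6]`. As drawn, from left to right, this step is a retro-Diels-Alder loss of carbon dioxide from the bicyclic adduct of a 2-pyrone and an alkyne. What sits at the reacting atoms? C8 and C10 are the two bridgeheads of the reactant, and each carries one hydrogen. C8 holds O6, the ring oxygen of the lactone bridge, and C2, the carbonyl carbon of that bridge, is joined to C10. Beside the bridgeheads you find two carbon-carbon double bonds. One joins C5, which carries the methoxy group, to C7, which bears a hydrogen and is bonded to C8. The other joins C3, which carries the bromine and is bonded to C10, to C4, which carries the methyl group and is bonded to C8. Which bonds must go? Two bonds break: C10-C2 and C8-O6. The bridge of C2 and O6 leaves as carbon dioxide, in which O6-C2 rises to a double bond. What is new in the other product? A benzene ring of six carbons, in which C8 and C10 each bear a hydrogen as their only substituent. On geometries from B3LYP-D3(BJ)/def2-SVP throughout: electronic energies in the gas phase, with barriers from the reactant at its lowest located minimum. From B3LYP/def2-SVP to B3LYP-D3(BJ)/def2-SVP this step's barrier goes from 14.3 kcal/mol to 13.7 kcal/mol: by -0.6 kcal/mol. Among the 357 steps of its class computed alike the median move is -0.4 kcal/mol; between -0.7 kcal/mol and -0.1 kcal/mol lie eight of ten: this step lies inside that span. For a next step computed alike expect the barrier at B3LYP-D3(BJ)/def2-SVP within 0.3 kcal/mol of its barrier at B3LYP/def2-SVP plus the class's median: it held in eight of ten or more of these steps. If nothing is added, this step's barrier at B3LYP/def2-SVP is 0.6 kcal/mol off the one at B3LYP-D3(BJ)/def2-SVP; once the median is added the distance is 0.2 kcal/mol (the sum: 13.9 kcal/mol): within the allowance. This step is one of the 357 steps counted.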